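For the step `C=[C:6](/[N:1]=[CH:9]\C)[C:8](N)=O>>C=[C-:6]/[N+:1]([C:8](N)=O)=[CH:9]\C`, what barrier does each of two kinds of calculation give on one set of geometries, where does the difference between them stand among steps of the same class, and what allowance does that leave for a next step? The bond C8-N1 has to be made and the bond C8-C6 has to be broken. The class of this step gathers steps that start from one molecule, drawn from two public data sets and recomputed alike, in each of which, as here, a carbon-nitrogen bond forms and a carbon-carbon bond breaks. Membership goes by the changing bonds and by which of them share an atom, not by what else the molecule bears; the largest member has 10 non-hydrogen atoms. The reactant is an open chain. Its C6 carries three groups: a terminal methylene joined by a double bond, the nitrogen N1, and the carboxamide carbon C8. C8 bears a carbonyl oxygen and an amino group beside its bond to C6. N1 has two neighbours, C6 through a single bond and C9 through a double bond, and C9 bears one hydrogen and a methyl group. The two changing bonds share C8, and C6 and N1 are directly bonded, which makes the step a shift of the carboxamide group from C6 to its neighbour N1. New in the product is the bond from N1 to C8: N1 now bears three carbons, C6, C8 and C9, and a formal positive charge, while C6 has the methylene carbon and N1 as its two neighbours and bears a formal negative charge. Geometries from B3LYP-D3(BJ)/def2-SVP; on them electronic energies in the gas phase, barriers from the minimum at the reactant end of the path. Between B3LYP-D3(BJ)/def2-SVP and ωB97M-V/def2-TZVP this step's barrier moves by +3.1 kcal/mol: from 77.0 kcal/mol to 80.1 kcal/mol. The 297 steps of its class computed alike show -1.9 kcal/mol in the median for that change, eight of ten between -5.2 kcal/mol and +5.7 kcal/mol: this step lies inside that span. Here the allowance outweighs the class's median move, -1.9 kcal/mol; the barrier at ωB97M-V/def2-TZVP of a next step computed alike is estimated by its barrier at B3LYP-D3(BJ)/def2-SVP with the class's median added, give or take 7.6 kcal/mol: eight of ten or more of the counted steps lay inside. With nothing added this step's barrier at B3LYP-D3(BJ)/def2-SVP lies 3.1 kcal/mol from the one at ωB97M-V/def2-TZVP; the class's median brings it to 75.1 kcal/mol, which is 5.0 kcal/mol off: within the allowance; here the barrier at B3LYP-D3(BJ)/def2-SVP taken as it is lies nearer than the sum. This step is one of the 297 steps counted.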